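A: Across this step every bond stays in place, and start and finish carry the same drawing.

B: What moves, then?

A: The step, each time, is a rotation around the bond from carbon to nitrogen of a tertiary amide.

B: Where do the geometries and energies come from?

A: The source of the structures and energies is OrbMol v2 (a neural network potential).

B: Show me the molecules, each with what surrounds its axis.

A: First comes case A, `[C@H]1(N(CC(=O)O)C)[CH2:4][N:6]([C:5]([c:1]2ccccc2)=[O:2])[C@H:3](C1)C(=O)Oc1ccccc1C(=O)O`. C5 is a benzoyl carbonyl carbon, bonded to the phenyl carbon C1 and to O2, and N6 belongs to a pyrrolidine ring. On N6 sit the methylene C4 and the ring carbon C3, and C3 carries an ester of a benzene ring that also bears an acid group. C4 and C3 of case A trade places: C4 is on the side of O2 at the outset, C3 at the finish. C5-N6 of case A goes from 1.36 Å at the outset to 1.44 Å at the top and to 1.37 Å at the finish. A turn about C5-C1 of case A comes with the motion.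

B: And the next?

A: Here is case B, `[C@H]1(C(C)(C)C)CC[C@@:7]2(CC1)C(N(C([CH2:12][N:10]2[C:8]([c:11]1c(OC)cc(OC)cc1)=[O:9])=O)C1CCCCC1)=O`. C8 bears O9 and C11, a ring carbon of a phenyl group with two methoxy substituents. N10 lies in a piperazinedione ring between the methylene C12 and C7, a spiro carbon shared with a cyclohexane ring carrying a tert-butyl group. At the outset C7 of case B stands on the side of O9, and at the finish C12 does. C8-N10 of case B goes from 1.39 Å at the outset to 1.44 Å at the top and to 1.38 Å at the finish. The group joined through C11-C8 of case B turns as well.

B: The last one?

A: That is case C, `[O:13]=[C:15]([N:16]1[CH2:17]C[C@H]([CH2:14]1)c1cc(OC2CCCC2)c(cc1)OC)C(=O)N`. C15 bears O13 and a primary carboxamide group, with no ring on that side. N16 closes a pyrrolidine ring through the methylenes C14 and C17, and the ring carbon bonded to C14 holds a phenyl group with methoxy and cyclopentyloxy substituents. At the outset C14 of case C stands on the side of O13, and at the finish C17 does. At the outset C15-N16 of case C is 1.34 Å, at the top 1.41 Å, at the finish 1.34 Å.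

B: How do the barriers rank?

A: The measure is gas-phase electronic energy, from the first minimum.

B: Go ahead.

A: The first molecule needs a climb of 14.5 kcal/mol to the saddle point for case A. The other two give a saddle point 8.0 kcal/mol above the start for case B and a saddle point 20.5 kcal/mol above the start for case C. A single starting conformer stands behind each barrier.

B: Give me the order, then.

A: Ranked by rising barrier: case B, case A, case C.

B: How do the two ends of each step compare?

A: Counted from the start, the final form of case A is 3.9 kcal/mol higher. The second minimum of case B sits 2.0 kcal/mol above the first. The end minus the start of case C is 0.3 kcal/mol, too little to call one the lower.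

B: Can the ranking be pinned on the neighbours of the axis alone?

A: These molecules differ in more than the groups next to the axis.

B: What stands behind the method?

A: OrbMol v2 was fitted to ωB97M-V in def2-TZVPD.

B: How many saddle points did we look for?

A: Each molecule has a single computed saddle point here, and others may exist.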